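`C[n:4]1[c:8](N)[cH:7][nH][c:2]1=O`

What has to happen to the bonds? C2-C7 forms and N4-C2 breaks. That turns `C[n:4]1[c:8](N)[cH:7][nH][c:2]1=O` into `C/[N:4]=[C:8](\N)[CH:7]1N[C:2]1=O`. The starting molecule is drawn as a five-membered ring in which N4 carries a methyl group and stands between the carbonyl carbon C2 and the amino-bearing C8. In the product C2 is joined to C7, so a three-membered ring of C7, its nitrogen neighbour and C2 is drawn, and C8 hangs outside it with its amino group. As drawn, N4-C8 rises to a double bond and C8-C7 drops to a single bond. At the saddle point the reacting atoms N4, C8, C7 and C2 form a ring of four atoms.

What has to be known before any height is quoted? The convention has to be known, and it is this: what follows is electronic energy at B3LYP-D3(BJ)/def2-SVP in the gas phase wherever nothing else is named, with each barrier counted from the minimum at the reactant end of the path. The saddle point and the minima on both sides were optimised at B3LYP-D3(BJ)/def2-SVP, and each other level is a single point on those structures.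

How much does the height of this saddle point depend on the level named beside it? Does it move when the same structures are taken to B3LYP/def2-SVP? The calculation finds that in electronic energy in the gas phase, the change from B3LYP-D3(BJ)/def2-SVP to B3LYP/def2-SVP//B3LYP-D3(BJ)/def2-SVP moves the barrier, counted from the minimum at the reactant end of the path, by 0.4 kcal/mol, which counts as about the same. And what does the step to M06-2X/def2-TZVP do? Here, in electronic energy in the gas phase, the change from B3LYP-D3(BJ)/def2-SVP to M06-2X/def2-TZVP//B3LYP-D3(BJ)/def2-SVP moves the barrier, counted from the minimum at the reactant end of the path, by 1.0 kcal/mol, which counts as about the same.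

How high, then, is the climb at each of the three? Taken in the same order of levels, the barrier in electronic energy above the minimum at the reactant end of the path in the gas phase, always with the saddle point and the minima on both sides as optimised at B3LYP-D3(BJ)/def2-SVP, comes to 75.9 kcal/mol at B3LYP-D3(BJ)/def2-SVP, 75.5 kcal/mol at B3LYP/def2-SVP and 76.9 kcal/mol at M06-2X/def2-TZVP.

Where does the product end lie relative to the start? The geometry's own level puts there a reaction energy of 47.1 kcal/mol in electronic energy between the minima at the two ends of the path at B3LYP-D3(BJ)/def2-SVP in the gas phase. The second level yields a reaction energy of 46.3 kcal/mol in electronic energy between the minima at the two ends of the path at B3LYP/def2-SVP//B3LYP-D3(BJ)/def2-SVP in the gas phase. The third level returns a reaction energy of 44.2 kcal/mol in electronic energy between the minima at the two ends of the path at M06-2X/def2-TZVP//B3LYP-D3(BJ)/def2-SVP in the gas phase.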